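`CC/[N:2]=[C:3](\C)[N:6](C)[C:9](=O)c1ccncc1`

Which bonds have to be made and broken among the labelled atoms C9, N2 and N6 in `CC/[N:2]=[C:3](\C)[N:6](C)[C:9](=O)c1ccncc1>>CC[N:2](/[C:3](C)=[N:6]/C)[C:9](=O)c1ccncc1`? The step drawn here, read from left to right, is a 1,3-shift of an acyl group between the two nitrogens of an amidine.

C9-N2 forms and C9-N6 breaks. Both of these bonds lie at the carbonyl carbon C9, which is joined to one nitrogen on the left of the arrow and to the other on the right. Between the same structures, N6-C3 rises to a double bond and C3-N2 drops to a single bond.

What stands at these atoms in the reactant? C3 is the central carbon of the amidine, and it bears a methyl group and both nitrogens. N2 is joined to C3 by the double bond and carries an ethyl group. N6 is joined to C3 by a single bond and carries a methyl group and the acyl group. Neither nitrogen bears a hydrogen, and neither structure carries a formal charge.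

What is the acyl group? Its carbon, C9, has a double bond to oxygen and a single bond to a six-membered pyridine ring. The ring is attached through the carbon opposite its nitrogen. This ring and the oxygen stand the same on both sides of the arrow.

What does the product bear at the reacting atoms? N2 now holds the ethyl group, C3 and C9. N6 holds its methyl group and the new double bond to C3, while C3 keeps its methyl group.

On geometries from B3LYP-D3(BJ)/def2-SVP throughout: electronic energies in the gas phase, with barriers from the reactant at its lowest located minimum. At B3LYP/def2-SVP this step's barrier is 25.4 kcal/mol, at B3LYP-D3(BJ)/def2-SVP 27.2 kcal/mol: a move by +1.8 kcal/mol. The class's own record, 49 steps computed alike: a median move of +0.1 kcal/mol, eight of ten from -0.8 kcal/mol to +0.8 kcal/mol: this step lies over the upper end of that span. Between B3LYP/def2-SVP and B3LYP-D3(BJ)/def2-SVP the class's median move is small, +0.1 kcal/mol: on a next step of this class computed alike it is the allowance that counts: 0.9 kcal/mol around the barrier at B3LYP/def2-SVP with the median added, as in eight of ten or more of these steps. On this step itself 25.4 kcal/mol with the median added gives 25.5 kcal/mol, 1.7 kcal/mol from the 27.2 kcal/mol at B3LYP-D3(BJ)/def2-SVP: outside that allowance; with nothing added the two barriers lie 1.8 kcal/mol apart; this step is one of the 49 steps counted.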